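`C[CH:1]1C[C:4]1(C)[NH2:8].[O:5]=[CH2:7]`

On seeing the two structures, the forecaster pictured a single cyclic handover of atoms between the two molecules. It reasoned that the ring bond of the aminocyclopropane would reach for the carbonyl carbon while the amine hydrogen would pass to the carbonyl oxygen. The lone pair on nitrogen was expected to push into the opening ring bond and to support the double bond growing toward C4. The forecaster thought that the methyl groups on C1 and C4 would steady the carbons that bear them. It reasoned that opening the small ring would already pay back some energy at the top of the climb. Formaldehyde was expected to be the most willing aldehyde for the job. Against this, the forecaster argued that a ring carbon-carbon bond and a nitrogen-hydrogen bond would have to give way in the same step, that the hydrogen would travel through an array that is not ideally linear, and that a good carbonyl double bond would be given up. Weighing the two lists, the forecaster concluded that the step should cost more than an ordinary reaction of this family but should be eased by the amino group. For the moving hydrogen, an almost symmetric position between nitrogen and oxygen was expected, with the contact to oxygen guessed slightly the shorter of the two, since oxygen was thought to be the stronger acceptor. The forecaster reasoned that energy release and extensive bond reorganisation would balance, and it expected a transition state in the middle of the path.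

Now the structures as drawn. To fix the names, partner A is `C[CH:1]1C[C:4]1(C)[NH2:8]`, which bears C1, H8, C4 and N8, and partner B is `[CH2:7]=[O:5]`, which bears O5 and C7. The whole step is `C[CH:1]1C[C:4]1(C)[NH2:8].[O:5]=[CH2:7]>>[H]/[N:8]=[C:4](/C)C[CH:1](C)[CH2:7][OH:5]`. C1-C7 forms and O5-H8 forms. C1-C4 breaks, which opens the three-membered ring, and N8-H8 breaks. The product is `[H]/N=C(/C)CC(C)CO`, an imine at one end of the chain and a primary alcohol at the other. At the saddle point the reacting atoms form a ring of six.

The hydrogen comes next. In the starting amine the optimised structure has an N8-H8 distance of 1.02 Å at the reactant end of the path, and at the saddle point it has an N8-H8 distance of 1.09 Å at the transition state. On this bond, the forecast of 1.30 Å for N8-H8 is 0.21 Å longer than the calculated value. On the oxygen side the calculation finds an O5-H8 distance of 1.50 Å, against an O5-H8 distance of 0.97 Å at the product end of the path. The blind forecast of 1.25 Å for O5-H8 at the transition state is 0.25 Å shorter than the calculated value.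

The carbon skeleton can be followed through bond orders; by bond order is meant the Wiberg bond order in the IAO basis, by charge the IAO charge, at B3LYP-D3(BJ)/def2-SVP. For the ring bond, C1-C4 stands at 68% of its change in bond order at the transition state, and for the new carbon-carbon bond, C1-C7 stands at 51% of its change in bond order. For the two bonds to hydrogen, N8-H8 stands at 24% of its change in bond order and O5-H8 stands at 22% of its change in bond order. Over the whole set, on average the four forming and breaking bonds stand at 41% of their change in bond order. As to where the saddle point sits, the blind forecast that the transition state would be central holds: this is a central transition state.

That leaves the height of the climb. A word on bookkeeping: barriers are counted from the complex of the two partners; unless something else is named they are given in electronic energy, in the gas phase, at ωB97M-V/def2-TZVP//B3LYP-D3(BJ)/def2-SVP. The computed step has a -29.3 kcal/mol reaction energy in electronic energy between the minima at the two ends of the path at ωB97M-V/def2-TZVP//B3LYP-D3(BJ)/def2-SVP in the gas phase. Getting over the top takes a barrier of 29.9 kcal/mol in electronic energy above the complex of the two partners at ωB97M-V/def2-TZVP//B3LYP-D3(BJ)/def2-SVP in the gas phase. Set against that number, the blind forecast of 33.0 kcal/mol for the barrier in electronic energy above the complex of the two partners at ωB97M-V/def2-TZVP//B3LYP-D3(BJ)/def2-SVP in the gas phase lies 3.1 kcal/mol over the calculated value.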